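The groups at the reacting atoms can be read from the reaction as drawn: `[CH:8]#[N+:4][CH2-:2].CO[C@H](C)[CH:5]=[O:9]>>CO[C@H](C)[C@@H:5]1[CH:8]=[N:4][CH2:2][O:9]1`. As drawn, from left to right, this step is a 1,3-dipolar cycloaddition of a nitrile ylide to a carbonyl group. In `[CH:8]#[N+:4][CH2-:2]`, C8 bears one hydrogen and ends the triple bond to N4, C2 is a methylene end with a formal negative charge, and N4, between them, has a formal positive charge. In `CO[C@H](C)[CH:5]=[O:9]`, an aldehyde, the carbonyl carbon C5 carries one hydrogen and stands next to a stereocentre with a methoxy group and a methyl group, and O9 is the carbonyl oxygen. The product `CO[C@H](C)[C@@H:5]1[CH:8]=[N:4][CH2:2][O:9]1` is a neutral five-membered ring made of C5, C8, N4, C2 and O9. Two bonds are new: C8-C5 forms between the ylide's hydrogen-bearing carbon and the carbonyl carbon, and C2-O9 forms between the methylene end and the carbonyl oxygen. No bond is gone altogether. C5-O9 drops to a single bond, and the carbon-nitrogen triple bond of the ylide appears as a double bond in the ring. C5 is a new stereocentre in the product. The geometries, the harmonic frequencies and the energies all come from one level, B3LYP-D3(BJ)/def2-SVP in the gas phase; the class is one in which two molecules become one; for both reaction energies the reactant side's energy is taken off the product side's: a difference between the separate, relaxed molecules of the two sides; each species counts as an ideal gas at 1 atm, 298.15 K. This step's reaction energy is -57.2 kcal/mol in electronic energy and -38.0 kcal/mol in free energy: a correction of +19.2 kcal/mol. By itself the entropy term is +14.2 kcal/mol: of two molecules' translation and rotation only one molecule's is left in the product; beside the entropy term stands +5.0 kcal/mol of zero-point energy and thermal enthalpy. Whatever the class, over 22,021 computed steps in which two molecules become one, the largest with 28 non-hydrogen atoms, +18.1 kcal/mol is the median correction, and from +16.1 kcal/mol to +19.7 kcal/mol lie four in five; a step of an unknown class can go by this: add 18.1 kcal/mol to its electronic reaction energy, give or take 2.0 kcal/mol. That count is mostly of cycloadditions, though, and a whole class of any kind can lie outside its margin, often at about 15 kcal/mol. Within the class, over 51 counted steps, the correction has its median at +19.9 kcal/mol; +18.4 kcal/mol to +20.6 kcal/mol holds four of five; the step told here stands inside that range. The class's rule gives a further step's reaction energy in free energy as its electronic reaction energy plus 19.9 kcal/mol, give or take 1.5 kcal/mol, that range's farthest reach from its median; the margins told here describe the correction's spread, not the reaction energy's accuracy. Here the rule by the count of molecules yields -39.1 kcal/mol and the calculation -38.0 kcal/mol: a gap of 1.1 kcal/mol, inside that rule's margin of 2.0 kcal/mol. With the class's median instead, -57.2 kcal/mol plus 19.9 kcal/mol makes -37.3 kcal/mol, 0.7 kcal/mol away from the computed -38.0 kcal/mol, inside the class's margin of 1.5 kcal/mol; here the class's rule comes nearer.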